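Given `O=[CH:9][CH2:3]O.C/[CH:5]=[N:4]\O>>C[C@@H:5]([N:4](O)[CH:9]=O)[CH2:3]O`, what does it take to make C3-C5 and C9-N4 and to break C3-C9? What changes in this step is this: a carbon-carbon bond forms, a carbon-nitrogen bond forms, a carbon-carbon bond breaks and a carbon-nitrogen double bond becomes a single bond; the class of this step holds steps that start from two molecules, taken from a public data set and computed anew, that share one pattern of such changes with it. Membership goes by the changing bonds and by which of them share an atom, not by what else the molecules bear; the largest member has 10 non-hydrogen atoms. One molecule is glycolaldehyde: C9 is the aldehyde carbon, carrying a doubly bonded oxygen and one hydrogen, and C3 is the methylene carbon joined to it, carrying a hydroxyl group. The other is the oxime of acetaldehyde: C5 carries a methyl group and one hydrogen and is doubly bonded to N4, and N4 carries a hydroxyl group. C3-C9 is the bond that joins the two carbons of glycolaldehyde, and it breaks; C3-C5 is the new bond at C3, C9-N4 the new bond at C9, and C5-N4 drops to a single bond. At the saddle point C3, C5, N4 and C9 form a ring of four atoms. In the product, C5 is a stereocentre bearing the methyl group, its hydrogen, N4 and the hydroxymethyl group built on C3; N4 bears its hydroxyl group, C5 and the formyl group built on C9.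

Electronic energies in the gas phase, barriers from the separated molecules; both levels on geometries from B3LYP-D3(BJ)/def2-SVP. This step's barrier is 62.9 kcal/mol at M06-2X/def2-TZVP and 64.2 kcal/mol at ωB97M-V/def2-TZVP: it moves by +1.3 kcal/mol. Among the 44 steps of its class computed alike the median move is +0.6 kcal/mol; between -0.8 kcal/mol and +1.2 kcal/mol lie eight of ten: this step lies over the upper end of that span. The class's median move, +0.6 kcal/mol, is smaller than the allowance, so it is the allowance that counts; what carries over to a next step computed alike is the barrier at M06-2X/def2-TZVP plus the class's median, with an allowance of 1.4 kcal/mol, as an estimate of the barrier at ωB97M-V/def2-TZVP: eight of ten or more of the counted steps lay inside. Taken as it is, this step's barrier at M06-2X/def2-TZVP misses the one at ωB97M-V/def2-TZVP by 1.3 kcal/mol; the sum with the median, 63.5 kcal/mol, is 0.7 kcal/mol off, within the allowance; that allowance is the span's longer side from the median: a step can lie beyond the end nearer the median and within the allowance. This step belongs to the 44 steps counted.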